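I begin with what the forecaster could see: the structures, the bonds that change, the level and the medium. It could see no number of the calculation. The reaction as drawn: `OC(=O)c1cc(c(cc1)CN(CCC(C)C)[c:7]1[cH:3][cH:6]c(cc1)C(F)(F)F)-c1ccc(cc1)C(F)(F)F.[CH3:2]>>C1[C:7]([C@@H:3]([CH:6]=C(C(F)(F)F)C=1)[CH3:2])N(CCC(C)C)Cc1ccc(cc1-c1ccc(cc1)C(F)(F)F)C(=O)O`. The drawing shows an attack of a small carbon radical on a ring carbon of a six-membered aromatic ring.

I read the labels. C2 is the methyl carbon. C3 is a ring carbon bearing hydrogen, bonded to C7 and C6. C7 bears the nitrogen. One bond forms, C3-C2. C7-C3 and C3-C6 drop to single bonds.

I follow the forecaster now. The forecaster reasoned that the unpaired electron would spread over C7, C6 and the ring carbon para to C3. It thought the nitrogen lone pair next to C7 should stabilise the developing radical. The forecaster expected the amine group to twist the nitrogen partly out of conjugation and offset part of that benefit. It reasoned that the trifluoromethyl group would act through a mild inductive effect. The forecaster reasoned that the enthalpic barrier here should lie slightly under that of an unactivated benzene ring, because of the amino stabilisation. It argued that joining two separated species would cost much translational and rotational entropy, and that this cost would add to the free energy. The forecaster reasoned that the step should release energy overall, so the transition state should be fairly early with a long forming bond. It reasoned, mistakenly, that a slightly more favourable reaction should tighten that bond a little; by Hammond's postulate, a more favourable reaction has an earlier transition state with a longer forming bond.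

Now I turn to the calculation. Barriers count from the isolated molecules, in gas-phase free energy (298 K and 1 atm, low modes treated after Grimme). The origin of both energies and geometries is OrbMol v2, which is a neural network potential.

I take the energy of the two sides first. The calculation puts the step at a reaction energy that comes to -3.8 kcal/mol between the isolated, relaxed molecules of both sides. The climb comes out as a 17.4 kcal/mol barrier. The blind guess of 18.0 kcal/mol for the barrier ended up 0.6 kcal/mol too high. The path began from one initial conformer.

The two ring bonds come next. I note a C7-C3 distance of 1.40 Å at the path's reactant end and C3-C6 at 1.38 Å in the path's first minimum. I set beside them C7-C3 at 1.43 Å at the transition state and C3-C6 at 1.41 Å at the saddle point. Then I add C7-C3 at 1.51 Å at the product end of the path and C3-C6 at 1.50 Å at the path's product end.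

The new bond is what remains. I note a C3-C2 distance of 1.55 Å at the product end, and I set beside it C3-C2 at 2.20 Å in the transition state. The forecast of 2.28 Å for C3-C2 came out 0.08 Å too long. The potential imitates ωB97M-V with def2-TZVPD. The energy of the separated reactants was raised by four tenths of a kcal/mol, a shift fitted to DFT on similar steps.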